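What happens to the atoms in `C/[C:7](=[N:8]\O)[CH2:9][C:6](N)=O>>C[C:7]([N:8](O)[C:6](N)=O)=[CH2:9]`?

The bonds change in a ring of four reacting atoms at the saddle point: C6, C9, C7 and N8. Sorted by what happens to the bonds, this step stands with steps that start from one molecule, from a public data set, recomputed at one level, in which likewise a carbon-nitrogen bond forms, a carbon-carbon bond breaks, a carbon-carbon single bond becomes a double bond and a carbon-nitrogen double bond becomes a single bond. The sorting looks at the changing bonds and at which of them share an atom, at nothing beyond in the molecule; the members hold up to 10 non-hydrogen atoms.

Start with the reactant, `C/[C:7]([CH2:9][C:6](N)=O)=[N:8]\O`, an oxime joined to a primary amide through one methylene group. C7 is the oxime carbon: it carries a methyl group, the methylene carbon C9, and a double bond to N8. N8 bears a hydroxyl group. C9 carries two hydrogens and links C7 to C6. C6 is the amide carbon, with its carbonyl oxygen and its amino group.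

Now the four changes, all in the same step. The C9-C6 bond breaks. The C6-N8 bond forms, joining the amide carbon to the oxime nitrogen. C9-C7 rises to a double bond, and C7-N8 drops to a single bond.

The product, `[CH2:9]=[C:7](C)[N:8](O)[C:6](N)=O`, is a urea: C6 now bears two nitrogens, its amino group and N8, beside the carbonyl oxygen. N8 bears C6, C7 and its hydroxyl group, and C7 and C9 form a terminal alkene, with two hydrogens on C9 and the methyl group on C7.

Both barriers count from the minimum at the reactant end of the path, at B3LYP-D3(BJ)/def2-SVP in the gas phase, with geometries and harmonic frequencies of that level; in this class one molecule passes through the saddle point. The zero-point energy is the vibrational energy left at absolute zero; the saddle point's share less the starting point's is added to the electronic barrier. This step has an electronic barrier of 62.8 kcal/mol; with zero-point energy it stands at 60.5 kcal/mol: a correction of -2.3 kcal/mol. Over 281 counted steps of the class: a median correction of -2.1 kcal/mol, -3.2 kcal/mol to -1.4 kcal/mol for four in five; this step's correction lies inside that range. Taking 2.1 kcal/mol off the electronic barrier of each of these steps gave the one with zero-point energy to within 1.1 kcal/mol in at least four cases in five: the margin to keep. For this step the median correction gives 60.7 kcal/mol, the computed barrier 60.5 kcal/mol: a gap of 0.2 kcal/mol, inside the margin.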